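What is "the barrier" of the step `Fc1c(cc(/C=c2\s/c(n(CC[N:6](C)C)c2=O)=C2\C(Nc3c2ccc(F)c3)=O)cc1)F.C[CH2:5][Br:2]>>s1/c(=C\c2ccc(F)c(F)c2)c(=O)n(CC[N+:6](C)([CH2:5]C)C)/c1=C1/C(=O)Nc2c1ccc(F)c2.[Br-:2]`, and which numbers belong to it?

N6-C5 has to form and C5-Br2 has to break. N6 is the amine nitrogen of the substrate: it carries two methyl groups and a chain of two methylene groups that ends on a ring nitrogen. C5 is the methylene carbon of the bromoethane, bonded to a methyl group and to Br2. In the product N6 bears four carbon substituents and a formal positive charge, and Br2 stands alone as bromide. The rest of the substrate keeps its bonds as drawn. In kind, the step is a displacement of halide from an alkyl halide by a tertiary amine.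

One saddle point lies between these two sides, and its barrier can be quoted as several numbers. Which kind of energy does a quoted number belong to? From which zero is it counted? How far apart do the numbers lie?

For the answer, barriers start from the separated molecules, as gas-phase electronic energy, save where noted. Coordinates and energies were obtained with a neural network potential, OrbMol v2. The step has a 25.3 kcal/mol barrier in electronic energy above the separated molecules. The path was traced from a single initial conformer.

Now the first question. The treatment of low modes after Grimme gives each vibration an entropy between that of a harmonic oscillator and that of a free rotor, closer to the rotor the softer the vibration, while zero-point energy and enthalpy stay harmonic. With that treatment, on the scale of free energy (low modes after Grimme, 298 K, 1 atm), the barrier from the separate molecules stands 14.5 kcal/mol higher than in electronic energy. That gives the step a 39.8 kcal/mol barrier in free energy above the separate molecules.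

The remaining question is the zero of the count. The electronic barrier is 3.1 kcal/mol higher from the complex of both partners than from the separate molecules. On this second zero this step has a 28.4 kcal/mol barrier in electronic energy above the complex of the two partners. In free energy it has a 31.5 kcal/mol barrier in free energy above the two partners' complex. The potential mimics ωB97M-V in def2-TZVPD.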